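The case taken up here begins at the reactant end of the path, with two molecules whose drawn bonds are all still in place. The step is drawn as `CC[N-:6]/[N+:9](C)=[N:8]/C.CS[C:5]#[CH:2]>>CC[N:6]1[N:9](C)[N:8](C)[C:5](SC)=[CH:2]1`. The step drawn here, read from left to right, is a 1,3-dipolar cycloaddition of an azimine to an alkyne.

In the azimine `CC[N-:6]/[N+:9](C)=[N:8]/C` three nitrogen atoms form a chain. N6, at one end, carries the ethyl group and the formal negative charge; N9, in the middle, carries a methyl group and the formal positive charge; N8, at the other end, carries a methyl group and is drawn double-bonded to N9. In the alkyne `[CH:2]#[C:5]SC`, C5 carries the methylthio group and C2 carries one hydrogen, and the two are joined by a triple bond.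

In the drawn product `CC[N:6]1[CH:2]=[C:5](SC)[N:8](C)[N:9]1C` the atoms N6, N9, N8, C5 and C2 make up a ring of five atoms. Two bonds form, N8-C5 and N6-C2. N8-N9 drops to a single bond, and C5-C2 is drawn there as a double bond. Where along the path the transition state stands, and how the two new bonds divide the change between them, are matters for the calculation.

Two conventions govern what comes. Unless something else is named, an energy here is an electronic energy at B3LYP-D3(BJ)/def2-SVP in the gas phase, and a barrier is counted from the complex of the two partners. Bond orders are Wiberg bond orders in the IAO basis and charges are IAO charges.

The atoms to read along the path are N8 and C5 in one pair, N6 and C2 in the other. In the calculation, 1% into the stretch of the path in which the bonds change, the electronic energy at B3LYP-D3(BJ)/def2-SVP in the gas phase stands at 5.1 kcal/mol above the complex of the two partners; N8-C5 is 2.77 Å long (bond order 0.05), N6-C2 is 2.54 Å long (0.07).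

Where does the transition state lie? The transition state comes at 40% of the stretch of the path in which the bonds change. The same two pairs, N8 with C5 and N6 with C2, are the ones to look at there. 40% into the stretch of the path in which the bonds change, the electronic energy at B3LYP-D3(BJ)/def2-SVP in the gas phase stands at 10.4 kcal/mol above the complex of the two partners; N8-C5 is 2.38 Å long (bond order 0.23), N6-C2 is 2.02 Å long (0.38). The climb comes out as a 10.4 kcal/mol barrier in electronic energy above the complex of the two partners at B3LYP-D3(BJ)/def2-SVP in the gas phase. Beside it stands a 13.9 kcal/mol barrier in electronic energy above the complex of the two partners at ωB97M-V/def2-TZVP//B3LYP-D3(BJ)/def2-SVP in the gas phase.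

How far have the two forming bonds changed at this point? The two forming bonds have made 29% of their change in bond order at the transition state, on average: by that measure (under 40% early, over 60% late) it is early; where it lies on the way, in per cent of the stretch, is another measure.

Do N6-C2 and N8-C5 change together or one after the other? Along the path N6-C2 changes before N8-C5. Bond by bond, N6-C2 is half changed at 49% of the stretch of the path in which the bonds change, and N8-C5 is half changed at 66% of that stretch. The path has a single stage.

At 40% of the stretch of the path in which the bonds change the path is not yet at its end: the energy there lies 58.5 kcal/mol above the minimum at the product end of the path. Next comes a -48.1 kcal/mol reaction energy in electronic energy between the minima at the two ends of the path at B3LYP-D3(BJ)/def2-SVP in the gas phase.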